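`C[C:6]([CH3:4])=[C:1](C)/[CH:3]=[N:7]/c1ccncc1`

C4 is a methyl carbon on C6 and bears H4, and C6 carries a second methyl group beside it. C1, the neighbour of C6, carries one further methyl group and is joined to C3. C3 bears a single hydrogen and is doubled to N7. N7 carries a pyridyl ring and, as drawn, no hydrogen. The atoms C4, C6, C1, C3 and N7 form an open chain, with H4 on the C4 end and the imine nitrogen at the other.

The reaction as drawn is `C[C:6]([CH3:4])=[C:1](C)/[CH:3]=[N:7]/c1ccncc1>>C[C:6](=[CH2:4])/[C:1](C)=[CH:3]\[NH:7]c1ccncc1`. As drawn, from left to right, this step is a [1,5] sigmatropic shift of hydrogen from a methyl group, cis to the imine carbon and facing the lone pair of nitrogen, to the nitrogen of a 1-azadiene, giving a dienamine. H4-N7 forms and H4-C4 breaks. C4-C6 rises to a double bond, and C1-C3 rises to a double bond. C6-C1 drops to a single bond, and C3-N7 drops to a single bond.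

The forecaster reasoned that H4 would slide from C4 to N7 through a single transition state, in one stage. The forecaster judged the carbon-hydrogen bond the harder one to loosen, and it concluded that H4-C4 would change before H4-N7. The forecaster assumed that reactant and product would be roughly comparable in stability, and it expected a central transition state. The forecaster reasoned that the nitrogen end would lower the barrier only modestly.

Two conventions apply to the energies and bond orders along the path. Here the level is B3LYP-D3(BJ)/def2-SVP in the gas phase, the energies are given in electronic energy and a barrier is counted from the minimum at the reactant end of the path, unless something else is named. Likewise, the bond orders are of Wiberg's kind, in the IAO basis. Now the shape of the path. The blind forecast that the path would run in one stage holds: the path has a single stage.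

The atom to follow along the climb is H4. At 27% of the stretch of the path in which the bonds change, the electronic energy at B3LYP-D3(BJ)/def2-SVP in the gas phase is 15.1 kcal/mol above the minimum at the reactant end of the path, with H4-N7 at 1.64 Å (bond order 0.14), H4-C4 at 1.14 Å (0.77). Where does the transition state lie? The transition state lies at 46% of the stretch of the path in which the bonds change. How far have H4-C4 and H4-N7 come at that point? At 46% of the stretch of the path in which the bonds change, the electronic energy at B3LYP-D3(BJ)/def2-SVP in the gas phase is 23.0 kcal/mol above the minimum at the reactant end of the path, with H4-N7 at 1.34 Å (bond order 0.43), H4-C4 at 1.38 Å (0.46). H4-C4 and H4-N7 are about equally far along at the transition state. H4-C4 has made half of its change by 45% of the stretch of the path in which the bonds change, and H4-N7 has made half of its change by 46% of that stretch. The blind forecast that H4-C4 would change before H4-N7 along the path stays open: the calculation does not settle it. The blind forecast that the transition state would be central holds: judged by how far the bond changes have come at the transition state, 50% on average (under 40% early, over 60% late), the transition state is central; the per cent of the stretch says where it lies on the way, which is another measure.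

The height of the transition state comes to a barrier of 27.5 kcal/mol above the minimum at the reactant end of the path, in electronic energy at ωB97M-V/def2-TZVP//B3LYP-D3(BJ)/def2-SVP in the gas phase. On the path itself it comes to a barrier of 23.0 kcal/mol above the minimum at the reactant end of the path, in electronic energy at B3LYP-D3(BJ)/def2-SVP in the gas phase. The blind forecast of 32.0 kcal/mol for the barrier in electronic energy above the minimum at the reactant end of the path at B3LYP-D3(BJ)/def2-SVP in the gas phase was 9.0 kcal/mol too high.

The next bond to look at is H4-N7. At 76% of the stretch of the path in which the bonds change, the electronic energy at B3LYP-D3(BJ)/def2-SVP in the gas phase is 10.0 kcal/mol above the minimum at the reactant end of the path, with H4-N7 at 1.03 Å (bond order 0.78), H4-C4 at 1.78 Å (0.09). The path goes on beyond the point at 76% of that stretch: the energy there is still 11.6 kcal/mol above the minimum at the product end of the path. The calculation gives a reaction energy of -1.6 kcal/mol between the minima at the two ends of the path, in electronic energy at B3LYP-D3(BJ)/def2-SVP in the gas phase.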